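`[CH:3]#[N+:6][NH-:9].CC(=O)[C:1](C)=[CH2:2]>>CC(=O)[C@@:1]1(C)[CH:3]=[N:6][NH:9][CH2:2]1`

`[CH:3]#[N+:6][NH-:9].C[C:1](C)=[CH2:2]>>C[C:1]1(C)[CH:3]=[N:6][NH:9][CH2:2]1`

The pair shown is made of two reactions of a single class: each time, from left to right as drawn, a 1,3-dipolar cycloaddition of a nitrile imine to an alkene.

Both the acetyl member and the methyl member start from the same nitrile imine on the left-hand side: C3 triply bonded to N6 and N6 joined to N9, with a plus charge on N6 and a minus charge on N9. Its partner each time is an alkene with the double bond C1-C2, where C2 is the methylene end and C1 carries a methyl group. The right-hand side of each reaction is one molecule, a five-membered ring of C1, C3, N6, N9 and C2. Two new bonds close that ring: C3-C1 forms and N9-C2 forms. C1-C2 drops to a single bond, C3-N6 stands as a double bond, and the two charges are gone. The one group that is changed sits on C1, an atom whose bonds change, on both sides of the reaction: the acetyl member has an acetyl group there, the methyl member a further methyl group.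

The four numbers rest on the structures optimised at B3LYP-D3(BJ)/def2-SVP, on which the harmonic frequencies are computed at the same level; one definition serves both members: right-hand side less left-hand side, taken between the separate, relaxed molecules of the two sides; the four reaction energies are computed at B3LYP-D3(BJ)/def2-SVP for the gas phase; lower means further towards the negative; at 1.0 kcal/mol or less apart, two reaction energies are too close to call; the conditions behind a free energy are an ideal gas at 1 atm for each molecule, and 298.15 K; both reactions join two molecules into one; the entropy lost with the free motion of two molecules enters only the free energy, with a plus sign.

The reaction energies in electronic energy are -59.0 kcal/mol (the acetyl member) and -60.1 kcal/mol (the methyl member); the methyl member's reaction energy is the lower of the two, by 1.1 kcal/mol.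

The acetyl member's reaction energy in free energy amounts to -40.3 kcal/mol, the methyl member's to -41.4 kcal/mol; the methyl member's reaction energy is the lower of the two, by 1.1 kcal/mol.

Subtracting the acetyl member's reaction energy from the methyl member's gives the energy of a formal exchange: the methyl member's reaction forwards, the acetyl member's backwards.

On going from electronic energy to free energy the reaction energy of the acetyl member shifts by +18.7 kcal/mol, the one of the methyl member by +18.7 kcal/mol: the difference stays at -1.1 kcal/mol, the same to the tenth.

The count for this class covers 178 pairs built from 213 reactions: the median sizes are 19.4 kcal/mol for the shift of a reaction energy and 0.4 kcal/mol for the change of a difference; in eight pairs out of ten the change stays at 0.8 kcal/mol or less; a lower member is named in electronic energy in 123 pairs; in free energy that member stays lower in 113, gives way in none, and the call is too close in 10; this pair was itself counted for the class.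

Looking ahead to the next pair of this class, the difference in free energy can be put equal to the one in electronic energy, a rule that is off by 0.8 kcal/mol or less eight times out of ten; the ranking is kept in 113 of 123 ranked pairs; one reaction energy alone shifts by 19.4 kcal/mol in the median, at least double the 0.4 kcal/mol of a difference; whether the harmonic treatment is right in itself, these counts do not say.

The rule holds exactly here: the difference is the same to the tenth at both settings; the methyl member stays the lower member, in electronic energy and in free energy.

How often such an estimate holds was counted on some computed cases of the class; for further cases it may hold less often.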